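The bonds to be made and broken are read from the labelled reaction: `CCC[C:3]#[N+:8][N-:6]/[C:7](OC)=[N:5]/C>>CCC[c:3]1[n:8][n:6][c:7](OC)[n:5]1C`. The step drawn here, read from left to right, is a ring closure of an N-imidoyl nitrile imine to a 4H-1,2,4-triazole. One new bond has to be made, C3-N5, and no bond has to be broken outright. The reactant is an open chain with a formal positive charge on N8 and a formal negative charge on N6. C3 carries the propyl group, attached through a methylene carbon, and is drawn with a triple bond to N8. N8 is joined to N6, and N6 is joined to C7. C7 carries the methoxy group and is drawn with a double bond to N5, which bears the methyl group. C3 and N5 are the two atoms that become bonded, and the C3-N5 bond closes a five-membered ring of C3, N8, N6, C7 and N5. C3-N8 is drawn as a double bond in the product. N6-C7 rises to a double bond. C7-N5 drops to a single bond, and N5 ends with three single bonds, to C3, to C7 and to the methyl carbon. The product carries no formal charges as drawn. Barriers are heights above the reactant at its lowest located minimum; one level serves throughout, B3LYP-D3(BJ)/def2-SVP, and the energies are electronic; a solvent model enters by single points alone, on the geometries optimised in the gas phase. In the gas phase this step's barrier is 6.9 kcal/mol; in a conductor-like polarizable continuum model of acetonitrile it is 7.4 kcal/mol; the shift with the change of medium is +0.5 kcal/mol. In the class as counted, 44 steps, the shift of the barrier has +0.9 kcal/mol as its median and +0.3 kcal/mol to +1.4 kcal/mol as the span of eight in ten; this step, itself counted, lies within that span. With a further step of the class in view, the barrier in the conductor-like model of acetonitrile is estimated as the one in the gas phase plus 0.9 kcal/mol; the margin that goes with the estimate is 0.6 kcal/mol, the span's greatest distance from the median; the margin is on the shift alone, not on how true the continuum model is; the margin of this class is larger than half of its median shift (0.6 kcal/mol against 0.9 kcal/mol): in eight of ten counted steps the barrier shifts the same way, by +0.3 kcal/mol at one end and +1.4 kcal/mol at the other. On the present step 6.9 kcal/mol plus 0.9 kcal/mol comes out at 7.8 kcal/mol, beside 7.4 kcal/mol computed in the conductor-like model of acetonitrile; the two lie 0.4 kcal/mol apart, inside the margin; the barrier in the gas phase, left as it is, lies 0.5 kcal/mol from the value computed in the conductor-like model of acetonitrile.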